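The question: what does exchanging the 3,5-difluorophenyl group of an aldehyde for a methoxymethyl group do to the exo barrier of its ring closure with a diene?

In the diene `C/[CH:9]=[CH:4]/[CH:3]=[CH2:8]`, C9 carries a methyl group and C8 is a bare methylene end. In the aldehyde `Fc1cc(F)cc(C[CH:5]=[O:2])c1`, C5 is the carbonyl carbon, O2 is its oxygen, and the methylene next to C5 carries the 3,5-difluorophenyl group. The other aldehyde, `COCC[CH:5]=[O:2]`, carries the methoxymethyl group on that methylene. The changed group therefore stands further off, on no reacting atom. The reaction of the first member is `C/[CH:9]=[CH:4]/[CH:3]=[CH2:8].Fc1cc(F)cc(C[CH:5]=[O:2])c1>>C[C@@H:9]1[CH:4]=[CH:3][CH2:8][C@@H:5](Cc2cc(F)cc(F)c2)[O:2]1`. Two bonds form, C8-C5 and C9-O2. As drawn, C3-C4 rises to a double bond, while C8-C3, C4-C9 and C5-O2 each drop to a single bond. The product is a six-membered ring holding one oxygen.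

The forecaster reasoned that the two fluorines would pull density from the ring and that the ring would pull in turn through the methylene onto C5. It expected this pull to lower the empty orbital of the carbonyl and to make C5 a better partner for C8. For the methoxy group, the forecaster thought that the effect on the carbonyl would be weak at its distance from C5. Further, the forecaster pictured the flat ring gaining dispersion contact with the diene in the exo transition state. The forecaster concluded that the 3,5-difluorophenyl member would have the lower barrier, and it guessed a size for the gap.

The level is ωB97M-V/def2-TZVP//B3LYP-D3(BJ)/def2-SVP in the gas phase, the energies are given in electronic energy and a barrier is counted from the separated molecules, unless something else is named. On the direction of the effect, the blind forecast that the 3,5-difluorophenyl member would have the lower barrier holds: the barrier in electronic energy above the separated molecules at ωB97M-V/def2-TZVP//B3LYP-D3(BJ)/def2-SVP in the gas phase for the 3,5-difluorophenyl member, 20.6 kcal/mol, is lower than that for the methoxymethyl member, 25.5 kcal/mol. The blind forecast of 1.5 kcal/mol for the gap by which the 3,5-difluorophenyl member would lie below the other, both barriers taken in electronic energy above the separated molecules at ωB97M-V/def2-TZVP//B3LYP-D3(BJ)/def2-SVP in the gas phase, came out 3.4 kcal/mol too small. The barrier in electronic energy above the separated molecules at ωB97M-V/def2-TZVP//B3LYP-D3(BJ)/def2-SVP in the gas phase of the methoxymethyl member lies 4.9 kcal/mol above that of the 3,5-difluorophenyl member.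

Now the transition states. In each member the reacting atoms form a ring of six atoms, exo. The changed group hangs one carbon from C5. Charges are IAO charges and bond orders are Wiberg bond orders in the IAO basis, at B3LYP-D3(BJ)/def2-SVP. The bonds to ask about are C8-C5, then C9-O2, with the charges on C8, C5, C9 and O2. The two members are about the same in the share of its change in bond order that C8-C5 has made, the share of its change in bond order that C9-O2 has made, the charge on C8, the charge on C9, the charge on C5 and the charge on O2, all at the transition state. As to the position along the path, the transition state is central in both members. Where the step ends, the reaction energy in electronic energy between the separate, relaxed molecules of the two sides at ωB97M-V/def2-TZVP//B3LYP-D3(BJ)/def2-SVP in the gas phase for the 3,5-difluorophenyl member, -29.8 kcal/mol, is lower than that for the methoxymethyl member, -28.5 kcal/mol. Set beside these numbers, the barrier in electronic energy above the separated molecules at B3LYP-D3(BJ)/def2-SVP in the gas phase for the methoxymethyl member, 20.8 kcal/mol, is higher than that for the 3,5-difluorophenyl member, 15.1 kcal/mol.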